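In the reactant, `c1c([c:3]ccc1-c1ccc2nc(nc(NC(C)(C)C)c2c1)C(F)(F)F)OC[CH:2]=[CH2:4]`, C3 is the radical carbon of an aryl ring, and the ring carbon next to it carries the allyloxy group. C2 and C4 are the alkene carbons of that group, with C4 as the terminal methylene and C2 bonded to the methylene on the oxygen. The product is `c12c(cc(cc1)-c1cc[c:3]3[CH2:4][CH:2]COc3c1)c(nc(C(F)(F)F)n2)NC(C)(C)C`.

The step is a closure of a six-membered ring by an aryl radical on an allyl group.

Which bonds change? C4-C3 forms, and C4-C2 turns into a single bond. In the product the radical centre is C2.

What might the structures suggest about the energy and the new bond? The forecaster reasoned that an aryl radical was very reactive and unstabilised. The forecaster argued that gaining a sigma bond at the expense of a pi bond would make the step strongly exothermic. An early transition state should result, with the forming C4-C3 bond long there. The main penalty should come from the tether through the oxygen. Freezing the rotations of the allyl chain should add to this in free energy.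

What do the two bonds look like? The optimised reactant has C4-C2 at 1.32 Å at the path's reactant end. The transition state has C4-C3 measuring 2.31 Å at the transition state and C4-C2 measuring 1.35 Å at the saddle. The guess of 2.30 Å for C4-C3 ended up 0.01 Å too short. The product has a C4-C3 distance of 1.51 Å at the product end of the path and C4-C2 measuring 1.48 Å at the end of the path.

How high is the barrier? Gas-phase free energy (1 atm, 298 K, Grimme's treatment of low modes) is meant, counted from the path's first minimum. Behind both energies and geometries stands OrbMol v2, which is a neural network potential. This step has a barrier that comes to 7.0 kcal/mol. The blind guess of 9.5 kcal/mol for the barrier came out 2.5 kcal/mol too high. One starting conformer lies behind the barrier.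

And where does the step finish? For the whole step the computation gives a reaction energy that comes to -37.4 kcal/mol from start to end of the path. The potential was trained to match ωB97M-V/def2-TZVPD.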